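The question is which bonds change in the reaction below, and what two kinds of calculation on one set of geometries give for its barrier, for its class and for a next step of that class.

The groups at the reacting atoms can be read off the structures as drawn: `COC(OC)/[CH:1]=[S+:2]/[O-:8].CC(=O)[C:9]#[CH:5]>>COC(OC)[C@@H:1]1[S:2][O:8][CH:5]=[C:9]1C(C)=O`. As drawn, from left to right, this step is a 1,3-dipolar cycloaddition of a sulfine (a thiocarbonyl oxide) to an alkyne.

In the sulfine, C1 bears one hydrogen and a dimethoxymethyl group, whose carbon holds two methoxy groups and stands next to the reacting carbon. C1 is double-bonded to S2, S2 carries a formal positive charge, and O8, the one oxygen on S2, carries a formal negative charge. The chain C1, S2, O8 reacts at its two ends, C1 and O8. The alkyne is terminal: C5 bears one hydrogen, and C9 bears an acetyl group, with the ketone carbonyl standing directly on the triple bond. Neither the acetal carbon nor the carbonyl group takes part in a bond change.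

Two bonds form, and they join the ends of the chain to the ends of the alkyne. C1-C9 forms between the sulfine carbon and the carbon with the acetyl group. O8-C5 forms between the oxygen and the carbon with the hydrogen. C1-S2 drops to a single bond, and C9-C5 passes from the triple bond as drawn to a double bond. At the saddle point the reacting atoms C1, S2, O8, C5 and C9 form a ring of five atoms.

The product holds a new five-membered ring with one sulfur, one oxygen and three carbons, and no formal charges. C1 in it is a stereocentre.

Both barriers are electronic energies in the gas phase, counted from the separated molecules, on geometries from B3LYP-D3(BJ)/def2-SVP. From B3LYP/def2-SVP to B3LYP-D3(BJ)/def2-SVP this step's barrier goes from 13.4 kcal/mol to 4.1 kcal/mol: by -9.3 kcal/mol. For that change the class's median is -8.9 kcal/mol over 511 steps computed alike; eight of ten lie between -10.6 kcal/mol and -6.8 kcal/mol; this step lies inside that span. For a next step of this class computed alike: add the class's median to the barrier at B3LYP/def2-SVP and allow for 2.1 kcal/mol: so near the sum came to the barrier at B3LYP-D3(BJ)/def2-SVP in eight of ten or more of these steps. For this step the sum is 4.5 kcal/mol and the barrier at B3LYP-D3(BJ)/def2-SVP 4.1 kcal/mol: 0.4 kcal/mol apart, within the allowance. The def2-SVP basis is too small for the bonds of oxidised sulfur. With the geometries unchanged, a better level, ωB97M-V/def2-TZVP, gives this step a barrier of 15.9 kcal/mol.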